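Start with what hangs on the bicycle, `C[C:1]1=[C:5](C)[C@@H:10]2[CH:9]=[C:6](C(F)(F)F)[C@H:4]1[C:2](=O)[O:8]2`. C1 and C5 each carry a methyl group, and a double bond joins the two. C6 carries the trifluoromethyl group and is double-bonded to C9, which carries a hydrogen. C4 and C10 are the two bridgehead carbons, and each of them has one hydrogen. Three bridges of two atoms each link C4 and C10: C1 with C5, C6 with C9, and C2 with O8. C2 is a carbonyl carbon bonded to C4, and O8 is the ring oxygen bonded to C10.

The two bridgeheads have different neighbours. C4 is bonded to C1 with its methyl group, to C6 with its trifluoromethyl group, and to the carbonyl carbon C2. C10 is bonded to C5 with its methyl group, to C9 with its hydrogen, and to the oxygen O8.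

The whole change as drawn is `C[C:1]1=[C:5](C)[C@@H:10]2[CH:9]=[C:6](C(F)(F)F)[C@H:4]1[C:2](=O)[O:8]2>>O=[C:2]=[O:8].C[c:1]1[cH:4][c:6](C(F)(F)F)[cH:9][cH:10][c:5]1C`. As drawn, from left to right, this step is a retro-Diels-Alder loss of carbon dioxide from the bicyclic adduct of a 2-pyrone and an alkyne.

Two bonds break: C4-C2 and C10-O8. Both tie the carbonyl bridge to the bridgeheads. C2 and O8 stay bonded to each other, and the carbonyl oxygen stays on C2, so the bridge leaves as one small molecule, `O=[C:2]=[O:8]`. O8-C2 rises to a double bond. No two atoms that were apart in the reactant end up bonded.

The carbon ring of C1, C5, C10, C9, C6 and C4 has six atoms, and it stays whole as the benzene ring of `C[c:5]1[cH:10][cH:9][c:6](C(F)(F)F)[cH:4][c:1]1C`. C4-C6, C4-C1, C9-C10 and C10-C5 are drawn single in the reactant, and each gains double-bond character in that ring. C1-C5 and C6-C9, drawn double in the reactant, end up as ring bonds of the benzene ring. The groups stay where they were: the methyl groups on C1 and C5, the trifluoromethyl group on C6, and a hydrogen on each of C4, C9 and C10.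

How far along the path does the saddle point stand, and how much of each breaking bond is gone there?

Counted from the minimum at the reactant end of the path, the energies are electronic, at B3LYP-D3(BJ)/def2-SVP in the gas phase; how far a bond has come is measured by the share made of its change in Wiberg bond order from end to end of the path. This step's barrier is 16.3 kcal/mol and its reaction energy -50.4 kcal/mol. The saddle point in numbers: C4-C2 1.74 Å (bond order 0.65) and C10-O8 1.95 Å (bond order 0.43). There the two breaking bonds have come 40% of their way on the mean; in its class, 372 steps computed alike, the median is 39% and eight of ten lie between 36% and 41%: this step lies at the upper edge of that span, within a point of its end. Cut in two at their median reaction energy, -53.4 kcal/mol, these steps stand so: the more downhill half has its saddle points at a median of 39%, the other half at 39%: within a point of each other: in this class the two halves do not part; this step is of the less downhill half. Three classes, computed alike and ordered by their median reaction energies, each with that median and, behind it, the median of how far the bonds have come at its saddle points: this step's own class, 372 steps: -53.4 kcal/mol, 39%; 195 steps of the kind a rearrangement of an isocyanide to a nitrile: -19.3 kcal/mol, 61%; 167 steps of the kind a [2+2] cycloreversion of a beta-lactone to a ketene and a carbonyl compound: +25.3 kcal/mol, 62%. Of every 100 steps of this step's class 0 have the bond in C4-C2's place further along at the saddle point, 83 the one in C10-O8's place, and in 17 the two are level or no call can be made; in this step C10-O8 is the further along. A next step of this step's class has 3 points to allow for around the class's median: eight of ten or more of its steps keep within that.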